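In `[N-:3]=[N+:9]=[O:6].C[C:8]#[C:5]c1cccc(Cl)c1>>C[c:8]1[n:3][n:9][o:6][c:5]1-c1cccc(Cl)c1`, a methyl group sits on C8 and a meta-chlorophenyl group on C5, the two carbons of the triple bond. The other molecule, nitrous oxide, carries no substituent: it is a chain of three atoms, with the formal negative charge on N3 at one end, the formal positive charge on N9 in the middle, and O6 at the other end.

The step drawn here, read from left to right, is a 1,3-dipolar cycloaddition of nitrous oxide to an alkyne.

Which new bonds appear, and between which atoms? O6-C5 forms, joining the oxygen end of the chain to the carbon that bears the meta-chlorophenyl group. N3-C8 forms, joining the nitrogen end to the carbon that bears the methyl group.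

What becomes of the multiple bonds of the two molecules? C5-C8 is drawn triple in the alkyne, and O6-N9 and N9-N3 are drawn double in nitrous oxide. In the product all three are bonds of a five-membered ring, with the atom sequence C5, C8, N3, N9, O6.

As its zero a barrier has the separated molecules; the geometries are those optimised in the gas phase, and a solvent model enters by single-point energies on them; barriers are told in electronic energy, at B3LYP-D3(BJ)/def2-SVP.

This step has a barrier of 24.8 kcal/mol in the gas phase and one of 26.5 kcal/mol in a conductor-like polarizable continuum model of acetonitrile; that makes a shift of +1.7 kcal/mol.

In the class as counted, 99 steps, the median shift of the barrier is +1.7 kcal/mol; eight of ten lie between +1.3 kcal/mol and +2.3 kcal/mol; this step belongs to those counted and lies within that span.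

Where a further step of this class comes in, its barrier in the gas phase plus 1.7 kcal/mol stands for the one in the conductor-like model of acetonitrile; the margin that goes with the estimate is 0.6 kcal/mol, the span's greatest distance from the median; the margin is on the shift alone, not on how true the continuum model is.

Put to this step, the rule gives 24.8 kcal/mol plus 1.7 kcal/mol, or 26.5 kcal/mol: to the tenth the barrier computed in the conductor-like model of acetonitrile; with nothing added the gap would be 1.7 kcal/mol.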